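Study notes, starting from what the forecaster had in front of it: `C[B:2](C)[C@H:7]1[CH:4]=[CH:3][C:8](c2ccc(Cl)cc2)=[CH:9]1>>C[B:2](C)[C@@H:4]1[CH:7]=[CH:9][C:8](c2ccc(Cl)cc2)=[CH:3]1`. The forecaster pictured the empty orbital on boron bridging two neighbouring ring carbons in a three-centre arrangement. As drawn, from left to right, this step is a [1,5]-sigmatropic shift of a boryl group around a cyclopentadiene ring. The two sides of this step are mirror images of one molecule, which a drawing without stereo marks does not show: the step is degenerate.

Reading the drawing slowly, for my own sake. The ring has five members: C7, C4, C3, C8 and C9. On the left, C7 is the saturated ring carbon and carries B2 with its two methyl groups. C4-C3 and C8-C9 are the double bonds on that side. C7 is joined to C4 and to C9, so boron has two ring neighbours, and the drawing sends it to C4. B2-C4 forms and B2-C7 breaks. On the right, B2 stands on C4, and C7-C9 and C3-C8 are the double bonds. So C7-C9 rises to a double bond, C3-C8 rises to a double bond, and C4-C3 and C8-C9 each drop to a single bond. The chlorophenyl group stays on C8 on both sides.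

Back to the forecaster's line of thought. It reasoned that the conjugated ring should stabilise the bridge well, which would keep the barrier down. It expected the two methyl groups to push the barrier up a little by raising the energy of the empty orbital. The chlorophenyl group should stay conjugated with the ring diene throughout, since C8 would be doubly bonded on both sides of the shift. The forecaster concluded that the two minima should lie close in energy. The transition state should then sit near the midpoint, with boron roughly equidistant from C4 and C7. Both partial bonds should be stretched past a normal boron-carbon single bond. The forecaster expected a small asymmetry on top of that. It mistook C7 for the more substituted end, though C4 and C7 are placed alike about the aryl-bearing C8, and on that premise reasoned that the aryl group should keep boron slightly nearer C7, so B2-C7 should stay slightly shorter than B2-C4. The forecaster expected an essentially central transition state.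

Now the computed path, with geometry before energy. The saddle point carries a single imaginary frequency of 291i cm-1. For the bond that breaks, the optimised structures have a B2-C7 distance of 1.62 Å at the reactant end of the path and a B2-C7 distance of 1.79 Å at the transition state. The forecast of 1.83 Å for B2-C7 came out 0.04 Å too long, which counts as a hit. Over on the bond that forms, the calculation has a B2-C4 distance of 1.62 Å at the product end of the path and a B2-C4 distance of 1.79 Å at the transition state. The forecast of 1.88 Å for B2-C4 came out 0.09 Å too long, which counts as a hit. B2-C4 at the transition state, 1.79 Å, and B2-C7, 1.79 Å, are about the same.

Now for the bonding at the saddle point: bond orders are Wiberg bond orders in the IAO basis and charges are IAO charges, at B3LYP-D3(BJ)/def2-SVP. The two bonds to boron come out as B2-C4 with a bond order of 0.52 at the transition state and B2-C7 with a bond order of 0.52. In the ring, the saddle point has C7-C9 with a bond order of 1.30 and C4-C3 with a bond order of 1.30. The other pair of ring bonds shows C3-C8 with a bond order of 1.39 and C8-C9 with a bond order of 1.39. Progress along each bond to boron is worth writing down separately: B2-C4 has made 54% of its change in bond order, and B2-C7 has made 46% of its change in bond order. The motion at the saddle point goes the same way in my notes: of the stretching of the two forming and breaking bonds in the imaginary mode, B2-C4 makes up 50%, and of the stretching of the two forming and breaking bonds in the imaginary mode, B2-C7 makes up 50%. The two forming and breaking bonds have made 50% of their change in bond order on average at the transition state, with a synchronicity of 0.93 at the transition state. The blind forecast that the transition state would be central holds: this is a central transition state.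

Charges on the three atoms in play, each beside its starting value. B2 shows 0.35 e on B2 at the reactant end of the path and 0.29 e on B2 at the transition state. C7 shows -0.23 e on C7 at the reactant end of the path and -0.19 e on C7 at the transition state. C4 shows -0.14 e on C4 at the reactant end of the path and -0.19 e on C4 at the transition state.

Energies come last in these notes. Unless something else is named, an energy here is an electronic energy at PBE0-D3(BJ)/def2-TZVP on geometries from B3LYP-D3(BJ)/def2-SVP in the gas phase, and a barrier is counted from the reactant at its lowest located minimum. The step has a reaction energy in electronic energy between the separate, relaxed molecules of the two sides at PBE0-D3(BJ)/def2-TZVP//B3LYP-D3(BJ)/def2-SVP in the gas phase that comes to 0.0 kcal/mol. For the passage over the saddle point, the calculation gives a 2.8 kcal/mol barrier in electronic energy above the reactant at its lowest located minimum at PBE0-D3(BJ)/def2-TZVP//B3LYP-D3(BJ)/def2-SVP in the gas phase. The blind forecast of 12.0 kcal/mol for the barrier in electronic energy above the reactant at its lowest located minimum at PBE0-D3(BJ)/def2-TZVP//B3LYP-D3(BJ)/def2-SVP in the gas phase came out 9.2 kcal/mol too high.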